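In `CC(C)Cc1cccc[c:8]1[N+:7]#[C-:6]>>CC(C)Cc1cccc[c:8]1[C:6]#[N:7]` one bond must form, C8-C6, and one must break, C8-N7. As drawn, from left to right, this step is a rearrangement of an isocyanide to a nitrile.

On the left, C8, a carbon of the benzene ring, carries N7, and N7 carries the terminal atom C6; N7 bears a formal positive charge and C6 a formal negative one. On the right, C8 carries C6, N7 is the terminal atom, and neither bears a formal charge. C6 and N7 are joined by a triple bond on both sides as drawn. The ring carbon next to C8 carries an isobutyl group, and that group appears unchanged on both sides. So the two-atom unit stays intact and exchanges the atom by which it is attached to the ring.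

The structures leave the energies open. How high does the saddle point between these two minima lie? What does the reaction energy come to? And how far do these numbers differ from one level of theory to another? The discussion here is confined to the levels named and to this one saddle point, and it ranks none of them.

The saddle point and the minima on both sides were optimised at B3LYP-D3(BJ)/def2-SVP, and each further level is a single point on those geometries. Energies are given in electronic energy at B3LYP-D3(BJ)/def2-SVP in the gas phase, unless something else is named, and a barrier is counted from the reactant at its lowest located minimum. The optimised saddle point gives a barrier in electronic energy above the reactant at its lowest located minimum at B3LYP-D3(BJ)/def2-SVP in the gas phase that comes to 42.1 kcal/mol. For the two sides of the step the calculation finds a -19.1 kcal/mol reaction energy in electronic energy between the separate, relaxed molecules of the two sides at B3LYP-D3(BJ)/def2-SVP in the gas phase.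

The basis set is the one thing exchanged in the next level. Here the step has a barrier in electronic energy above the reactant at its lowest located minimum at B3LYP-D3(BJ)/def2-TZVP//B3LYP-D3(BJ)/def2-SVP in the gas phase that comes to 39.5 kcal/mol. The two sides come out with a -20.9 kcal/mol reaction energy in electronic energy between the separate, relaxed molecules of the two sides at B3LYP-D3(BJ)/def2-TZVP//B3LYP-D3(BJ)/def2-SVP in the gas phase. Put as a shift, set against B3LYP-D3(BJ)/def2-SVP, B3LYP-D3(BJ)/def2-TZVP//B3LYP-D3(BJ)/def2-SVP lowers the barrier, counted from the reactant at its lowest located minimum, by 2.6 kcal/mol, both in electronic energy in the gas phase.

Two further levels share a second functional and differ in basis set, and they are best taken as a pair. The first assigns the step a barrier in electronic energy above the reactant at its lowest located minimum at M06-2X/6-31G(d)//B3LYP-D3(BJ)/def2-SVP in the gas phase that comes to 38.3 kcal/mol, and for the two sides it yields a -19.7 kcal/mol reaction energy in electronic energy between the separate, relaxed molecules of the two sides at M06-2X/6-31G(d)//B3LYP-D3(BJ)/def2-SVP in the gas phase. As a shift, set against B3LYP-D3(BJ)/def2-SVP, M06-2X/6-31G(d)//B3LYP-D3(BJ)/def2-SVP lowers the barrier, counted from the reactant at its lowest located minimum, by 3.9 kcal/mol, both in electronic energy in the gas phase. The second assigns the step a barrier in electronic energy above the reactant at its lowest located minimum at M06-2X/def2-TZVP//B3LYP-D3(BJ)/def2-SVP in the gas phase that comes to 38.1 kcal/mol, and for the two sides it yields a -19.4 kcal/mol reaction energy in electronic energy between the separate, relaxed molecules of the two sides at M06-2X/def2-TZVP//B3LYP-D3(BJ)/def2-SVP in the gas phase. In the same terms, set against B3LYP-D3(BJ)/def2-SVP, M06-2X/def2-TZVP//B3LYP-D3(BJ)/def2-SVP lowers the barrier, counted from the reactant at its lowest located minimum, by 4.0 kcal/mol, both in electronic energy in the gas phase.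

One further functional remains, taken in the basis set of the level just discussed. Its single points assign the step a barrier in electronic energy above the reactant at its lowest located minimum at ωB97M-V/def2-TZVP//B3LYP-D3(BJ)/def2-SVP in the gas phase that comes to 37.1 kcal/mol. Between the two sides stands a -19.8 kcal/mol reaction energy in electronic energy between the separate, relaxed molecules of the two sides at ωB97M-V/def2-TZVP//B3LYP-D3(BJ)/def2-SVP in the gas phase. Measured from the starting level, set against B3LYP-D3(BJ)/def2-SVP, ωB97M-V/def2-TZVP//B3LYP-D3(BJ)/def2-SVP lowers the barrier, counted from the reactant at its lowest located minimum, by 5.0 kcal/mol, both in electronic energy in the gas phase.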